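`CO[C:6]([CH:3]=[CH2:2])=[CH2:7].C[N:4]=[O:9]>>CO[C:6]1=[CH:3][CH2:2][O:9][N:4](C)[CH2:7]1`

`FC(F)(F)[C:6]([CH:3]=[CH2:2])=[CH2:7].C[N:4]=[O:9]>>C[N:4]1[CH2:7][C:6](C(F)(F)F)=[CH:3][CH2:2][O:9]1`

The pair shown is made of two reactions of a single class: from left to right as drawn, a hetero-Diels-Alder reaction of a diene with a heterodienophile each time.

The methoxy member and the trifluoromethyl member have the same partner on the left: `C[N:4]=[O:9]`, with a methyl group on N4 and a double bond between N4 and O9. Beside it stands a chain of four carbons, with double bonds at C7-C6 and C3-C2 and a single bond at C6-C3. The right-hand side of each reaction is one molecule, a six-membered ring of C6, C3, C2, O9, N4 and C7. For both members, two bonds are new on that side: C7-N4 and C2-O9. Three double bonds are gone: N4-O9 drops to a single bond, C7-C6 drops to a single bond, and C3-C2 drops to a single bond. C6-C3 rises to a double bond. The one group that is changed stands on C6: methoxy in the methoxy member, trifluoromethyl in the trifluoromethyl member. On the left-hand side C6 is an inner carbon of the chain, between C3 and C7. On the right-hand side C6 is a ring atom, double-bonded to C3 and single-bonded to C7. On each side the group therefore sits directly on an atom whose bonds change.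

Neither the kind of energy nor the level changes: each number is an electronic reaction energy at B3LYP-D3(BJ)/def2-SVP; the same structures, those optimised in the gas phase, are used in both media; either member's reaction energy is a difference between the separate, relaxed molecules of the two sides: right-hand side less left-hand side; two reaction energies within 1.0 kcal/mol of each other are too close to call; otherwise the more negative one is named as the lower.

For the reaction energy in the gas phase the calculation returns -36.5 kcal/mol for the methoxy member and -39.6 kcal/mol for the trifluoromethyl member; the trifluoromethyl member's reaction energy is the lower of the two, by 3.1 kcal/mol.

In a conductor-like polarizable continuum model of acetonitrile the methoxy member shows a reaction energy of -34.9 kcal/mol, the trifluoromethyl member one of -37.9 kcal/mol; the two differ by 3.0 kcal/mol, with the trifluoromethyl member the lower.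

The difference, the trifluoromethyl member's reaction energy less the methoxy member's, is itself a reaction energy: that of a formal exchange, the trifluoromethyl member's reaction run forwards and the methoxy member's run backwards.

On going from the gas phase to the conductor-like model of acetonitrile the reaction energy of the methoxy member shifts by +1.6 kcal/mol, the one of the trifluoromethyl member by +1.7 kcal/mol; that takes the difference from -3.1 kcal/mol to -3.0 kcal/mol: a change of 0.1 kcal/mol.

In this class, where 479 pairs of 470 reactions are counted, 0.6 kcal/mol is the median size of a difference's change, 2.1 kcal/mol that of a reaction energy's shift; in eight pairs out of ten the change is 1.3 kcal/mol or less; 337 pairs can be ranked in the gas phase, and in the conductor-like model of acetonitrile the ranking is unchanged in 318, reversed in 1 and lost, as too close, in 18; this pair was itself counted.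

Looking ahead to the next pair of this class, take the difference in the conductor-like model of acetonitrile to be its value in the gas phase: within 1.3 kcal/mol of that value eight times out of ten; of the 337 ranked pairs the ranking survives in 318; single reaction energies are shifted at least twice as much, 2.1 kcal/mol against 0.6 kcal/mol in the median; the 1.3 kcal/mol reflects how the differences scatter, not how accurate the continuum model is.

This pair: a change of 0.1 kcal/mol in the difference, within the 1.3 kcal/mol that covers eight pairs in ten; and the trifluoromethyl member keeps the lower reaction energy from the gas phase to the conductor-like model of acetonitrile.

How often such an estimate holds was counted on some computed cases of the class; for further cases it may hold less often.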